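`CC(=O)/[CH:9]=[N+:4](/C)[O-:5].CCCC[C:1]#[CH:7]`

An acetyl group and a hydrogen sit on C9 of the nitrone `CC(=O)/[CH:9]=[N+:4](/C)[O-:5]`. C9 is double-bonded to N4, which carries a methyl group and O5, and the drawing gives N4 a positive and O5 a negative formal charge. In the alkyne `CCCC[C:1]#[CH:7]` the triple bond joins C7, the terminal carbon with its hydrogen, to C1, which carries the butyl chain. C9 and O5 are the two ends of the nitrone that can take up a new bond, and C7 and C1 are the two carbons on offer, so two pairings exist.

In the substituted carbon at oxygen path, `CC(=O)/[CH:9]=[N+:4](/C)[O-:5].CCCC[C:1]#[CH:7]>>CCCC[C:1]1=[CH:7][C@@H:9](C(C)=O)[N:4](C)[O:5]1`, C9-C7 and O5-C1 form. In the substituted carbon at carbon path, `CC(=O)/[CH:9]=[N+:4](/C)[O-:5].CCCC[C:1]#[CH:7]>>CCCC[C:1]1=[CH:7][O:5][N:4](C)[C@@H:9]1C(C)=O`, C9-C1 and O5-C7 form. The products are `CCCC[C:1]1=[CH:7][C@@H:9](C(C)=O)[N:4](C)[O:5]1` and `CCCC[C:1]1=[CH:7][O:5][N:4](C)[C@@H:9]1C(C)=O`, and each holds a five-membered ring. In the former, C1 with its butyl chain is bonded to O5; in the latter, C1 is bonded to C9, the carbon that holds the acetyl group. In both, C9-N4 drops to a single bond and the triple bond between C7 and C1 becomes a double bond.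

From these structures the forecaster reasoned that the acetyl group would make C9 the electron-poor end of the dipole. It thought that C7 would be the electron-rich end of the alkyne, and it expected a match between the two. The forecaster argued that pairing C9 with C7 would keep the butyl chain away from the acetyl group. A bond from C9 to C1 would force the chain and the acetyl group into one another. The oxygen should then close onto C1, where extra alkyl substitution was thought to be tolerated. The forecaster expected that the path with C7 bonded to C9 and C1 bonded to oxygen would have the lower barrier. It judged that neither argument would be overwhelming for a simple alkyl alkyne, and it guessed a definite gap between the two barriers.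

Unless something else is named, an energy here is an electronic energy at ωB97M-V/def2-TZVP on geometries from B3LYP-D3(BJ)/def2-SVP in the gas phase and a barrier is counted from the separated molecules. The blind forecast that the substituted carbon at oxygen path would have the lower barrier holds: the barrier in electronic energy above the separated molecules at ωB97M-V/def2-TZVP//B3LYP-D3(BJ)/def2-SVP in the gas phase on the substituted carbon at oxygen path, 11.2 kcal/mol, is lower than that on the substituted carbon at carbon path, 12.3 kcal/mol. As for the size of the gap, the blind forecast of 2.5 kcal/mol for the gap by which the substituted carbon at oxygen path would lie below the other, both barriers taken in electronic energy above the separated molecules at ωB97M-V/def2-TZVP//B3LYP-D3(BJ)/def2-SVP in the gas phase, came out 1.4 kcal/mol too large, which counts as a hit.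

The two saddle points now come into view. At each transition state the reacting atoms form a ring of five atoms, and the acetyl group on C9 is s-trans. For the analysis of bonds and atoms, the bond orders are of Wiberg's kind, in the IAO basis and the charges are IAO charges, at B3LYP-D3(BJ)/def2-SVP. The optimised structure of the one path has lengths of 2.16 Å for C9-C7 and 2.12 Å for O5-C1 at the transition state of the substituted carbon at oxygen path. Its rival has lengths of 2.24 Å for C9-C1 and 2.02 Å for O5-C7 at the transition state of the substituted carbon at carbon path, and at the transition state of the substituted carbon at carbon path, O5-C7 and C9-C1 are about equally far along. The transition state is early in both paths.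

At ωB97M-V/def2-TZVP, the substituted carbon at oxygen path is favoured over the substituted carbon at carbon path, of the paths computed, and the barrier in electronic energy above the separated molecules at ωB97M-V/def2-TZVP//B3LYP-D3(BJ)/def2-SVP in the gas phase of the substituted carbon at carbon path lies 1.1 kcal/mol above that of the substituted carbon at oxygen path. The levels tried divide on this verdict.

Charges come next, beginning with the nitrone atoms. The charge on C9 at the transition state of the substituted carbon at oxygen path, -0.08 e, and that at the transition state of the substituted carbon at carbon path, -0.09 e, are about the same, and the charge on O5 at the transition state of the substituted carbon at carbon path, -0.40 e, is more positive than that at the transition state of the substituted carbon at oxygen path, -0.43 e. The alkyne carbons bear -0.27 e on C7 at the transition state of the substituted carbon at oxygen path and 0.03 e on C1. The same two carbons bear -0.17 e on C7 at the transition state of the substituted carbon at carbon path and -0.07 e on C1.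

Beyond the saddle points lie the two products. The reaction energy in electronic energy between the separate, relaxed molecules of the two sides at ωB97M-V/def2-TZVP//B3LYP-D3(BJ)/def2-SVP in the gas phase on the substituted carbon at oxygen path, -52.1 kcal/mol, is lower than that on the substituted carbon at carbon path, -49.3 kcal/mol. The level of the geometries closes the account: the barrier in electronic energy above the separated molecules at B3LYP-D3(BJ)/def2-SVP in the gas phase on the substituted carbon at oxygen path, 7.8 kcal/mol, and that on the substituted carbon at carbon path, 7.2 kcal/mol, are about the same.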